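Question: for the rearrangement `[H]/N=C\[C:4](=C)[C:6](=[CH2:2])[NH2:3]>>[H]/N=C\[C:4](=C)[CH2:2][C-:6]=[NH2+:3]`, how does the migrating carbon travel along the path, where does the transition state lie, and how high is the barrier?

Start with what the drawn structures show. In the reactant `[H]/N=C\[C:4](=C)[C:6](=[CH2:2])[NH2:3]`, C4 carries an imine-bearing carbon and a methylene group of its own, and it is bonded to C6. C6 carries the amino nitrogen N3 and is doubly bonded to the methylene carbon C2. In the product `[H]/N=C\[C:4](=C)[CH2:2][C-:6]=[NH2+:3]`, C4 sits on C2, while C6 is left with only two neighbours, C2 and N3, and is drawn with a negative formal charge next to a positively charged N3. Reading the two drawings against each other, C4-C2 forms and C6-C4 breaks. C6-C2 drops to a single bond, and C6-N3 rises to a double bond. At the transition state C4, C6 and C2 make up a three-membered ring, with N3 outside it.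

What would one expect from these structures alone? The forecaster pictured C4 sliding across the former double bond through a bridged arrangement, bound in part to both of its ends. The forecaster reasoned that the product should lie high above the reactant, since a divalent carbon would replace a conjugated closed-shell molecule. It reasoned that the return shift would have a cost of its own, so the forward barrier should be the reaction energy plus that cost. The forecaster inferred that the transition state should be late, because the step would be so strongly endothermic. In the bridge the new bond was expected to start forming while the old one stayed largely intact, so C4-C2 should change before C6-C4. The forecaster assumed that no intermediate would lie between the two minima, so the path should run in one stage.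

Now the calculation, followed from the reactant end. Two conventions are needed: energies are given in electronic energy at B3LYP-D3(BJ)/def2-SVP in the gas phase, unless something else is named, and a barrier is counted from the minimum at the reactant end of the path; and the bond orders are of Wiberg's kind, in the IAO basis.

The thing to look at where the bond changes start is the distance from C4 to each end of the C6-C2 unit: at 2% of the stretch of the path in which the bonds change the electronic energy at B3LYP-D3(BJ)/def2-SVP in the gas phase is 30.5 kcal/mol above the minimum at the reactant end of the path, with C4-C2 at 2.17 Å (bond order 0.06), C6-C4 at 1.50 Å (0.98).

The top of the path is the next stop. There the calculation finds a barrier in electronic energy above the minimum at the reactant end of the path at B3LYP-D3(BJ)/def2-SVP in the gas phase that comes to 64.9 kcal/mol. A single-point energy on the same geometries yields a barrier in electronic energy above the minimum at the reactant end of the path at ωB97M-V/def2-TZVP//B3LYP-D3(BJ)/def2-SVP in the gas phase that comes to 66.4 kcal/mol. Regarding the height, the blind forecast of 70.0 kcal/mol for the barrier in electronic energy above the minimum at the reactant end of the path at B3LYP-D3(BJ)/def2-SVP in the gas phase lies 5.1 kcal/mol over the calculated value.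

Where along the bond changes does this top sit? The transition state comes at 45% of the stretch of the path in which the bonds change. The blind forecast that the transition state would be late does not hold: judged by how far the bond changes have come, the transition state is central.

Do the two bonds of C4 change as a pair or one by one? Turning to the sequence: the forecast that C4-C2 would change before C6-C4 along the path holds: along the path C6-C4 lags behind C4-C2.

As for the number of stages, the forecast that the path would run in one stage holds: the path has a single stage.

What remains is the product end, where the same two distances from C4 are the ones to inspect: at 100% of the stretch of the path in which the bonds change the electronic energy at B3LYP-D3(BJ)/def2-SVP in the gas phase is 43.9 kcal/mol above the minimum at the reactant end of the path, with C4-C2 at 1.52 Å (bond order 0.95), C6-C4 at 2.18 Å (0.08).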